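`FC(F)(F)c1cccc(-[n:2]2[n:1][n:8][c:4](C(F)(F)F)[n:6]2)c1`

The bonds I look at are C4-N8 and N2-N1, in `FC(F)(F)c1cccc(-[n:2]2[n:1][n:8][c:4](C(F)(F)F)[n:6]2)c1>>FC(F)(F)c1cccc([N-:2][N+:6]#[C:4]C(F)(F)F)c1.[N:1]#[N:8]`. Both break. I read the rest of the drawing. The reactant has a five-membered ring of four nitrogens and one carbon. N2 carries the aryl ring with its trifluoromethyl group, and C4 carries a second trifluoromethyl group. N1 and N8 leave as dinitrogen, with N1-N8 drawn as a triple bond. C4-N6 is drawn as a triple bond in the other product, where N2 has a formal negative charge and N6 a formal positive one. The step drawn here, read from left to right, is a loss of dinitrogen from a 2,5-disubstituted tetrazole to a nitrile imine.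

How high is the saddle point on this path? Is that height one number, or several? What happens to it when I change the kind of energy, and what happens when I change the method? I need a reference before I can answer. The level is ωB97M-V/def2-TZVP//B3LYP-D3(BJ)/def2-SVP in the gas phase and the energies are given in electronic energy, unless something else is named; a barrier is counted from the reactant at its lowest located minimum.

My starting point is bare electronic energy, and the calculation gives a barrier of 47.5 kcal/mol in electronic energy above the reactant at its lowest located minimum at ωB97M-V/def2-TZVP//B3LYP-D3(BJ)/def2-SVP in the gas phase. Now I go up the ladder, one term at a time. Zero-point energy is the vibrational energy a molecule keeps even in its lowest vibrational state. With that term, I write down a barrier of 43.9 kcal/mol in electronic energy with zero-point energy above the reactant at its lowest located minimum at ωB97M-V/def2-TZVP//B3LYP-D3(BJ)/def2-SVP in the gas phase. Enthalpy is the next rung, and there I have a barrier of 44.6 kcal/mol in enthalpy above the reactant at its lowest located minimum at ωB97M-V/def2-TZVP//B3LYP-D3(BJ)/def2-SVP in the gas phase. Then comes free energy, with a barrier of 42.7 kcal/mol in free energy (harmonic, 1 atm) above the reactant at its lowest located minimum at ωB97M-V/def2-TZVP//B3LYP-D3(BJ)/def2-SVP in the gas phase. I change the treatment of the low modes and note a barrier of 43.1 kcal/mol in free energy (low modes after Grimme, 1 atm) above the reactant at its lowest located minimum at ωB97M-V/def2-TZVP//B3LYP-D3(BJ)/def2-SVP in the gas phase. Now the standard state. The harmonic treatment brings a barrier of 42.7 kcal/mol in free energy (harmonic, 1 M) above the reactant at its lowest located minimum at ωB97M-V/def2-TZVP//B3LYP-D3(BJ)/def2-SVP in the gas phase. The low-mode treatment brings a barrier of 43.1 kcal/mol in free energy (low modes after Grimme, 1 M) above the reactant at its lowest located minimum at ωB97M-V/def2-TZVP//B3LYP-D3(BJ)/def2-SVP in the gas phase.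

That settles the kinds of energy. I go back to electronic energy, hold the structures still and change only the method. Keeping the structures of the saddle point and of the minima on both sides as B3LYP-D3(BJ)/def2-SVP gave them, the barrier in electronic energy above the reactant at its lowest located minimum in the gas phase is 39.2 kcal/mol at B3LYP-D3(BJ)/def2-SVP, 38.8 kcal/mol at B3LYP/6-31G(d), 49.1 kcal/mol at M06-2X/6-31G(d), 47.3 kcal/mol at ωB97X-D/def2-TZVP and 47.5 kcal/mol at ωB97M-V/def2-TZVP.

I take the methods one at a time against the level of the geometry. Here is the one that stays in the same family.
Set against B3LYP-D3(BJ)/def2-SVP, B3LYP/6-31G(d)//B3LYP-D3(BJ)/def2-SVP moves the barrier, counted from the reactant at its lowest located minimum, by 0.5 kcal/mol, which counts as about the same, both in electronic energy in the gas phase. On to the next method. Set against B3LYP-D3(BJ)/def2-SVP, M06-2X/6-31G(d)//B3LYP-D3(BJ)/def2-SVP raises the barrier, counted from the reactant at its lowest located minimum, by 9.9 kcal/mol, both in electronic energy in the gas phase. One more method remains. Set against B3LYP-D3(BJ)/def2-SVP, ωB97X-D/def2-TZVP//B3LYP-D3(BJ)/def2-SVP raises the barrier, counted from the reactant at its lowest located minimum, by 8.1 kcal/mol, both in electronic energy in the gas phase.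

Where does the step lead? The path shows a reaction energy in electronic energy between the minima at the two ends of the path at B3LYP-D3(BJ)/def2-SVP in the gas phase that comes to 18.4 kcal/mol. It also shows a reaction energy in electronic energy between the minima at the two ends of the path at ωB97M-V/def2-TZVP//B3LYP-D3(BJ)/def2-SVP in the gas phase that comes to 20.7 kcal/mol.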